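What has to be made and broken in `N#CC[N:3]=[N+:2]=[N-:6].Br[C:7]#[CH:9]>>N#CC[n:3]1[n:2][n:6][cH:9][c:7]1Br`, and how high is the barrier of this step?

Two bonds have to be made, N3-C7 and N6-C9. Three bonds keep their atoms joined and are reduced in order: N3-N2, N2-N6 and C7-C9. As drawn, from left to right, this step is a 1,3-dipolar cycloaddition of an azide to an alkyne.

Take the azide, `N#CC[N:3]=[N+:2]=[N-:6]`. Its chain of three nitrogens runs N3, N2, N6. N3 is the inner end of the chain: it carries a methylene carbon, and that carbon carries the cyano group. N2 is the middle atom, drawn with a formal plus charge and with double bonds to both neighbours. N6 is the outer end, drawn with a formal minus charge and bonded to N2 alone. The cyano group and the methylene carbon take part in none of the five bond changes.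

The alkyne, `[CH:9]#[C:7]Br`, has two carbons joined by the triple bond C7-C9. C7 bears the bromine atom and C9 bears the hydrogen atom. As drawn, the bromine-bearing C7 is joined to N3, the nitrogen with the methylene carbon, and the hydrogen-bearing C9 is joined to the outer nitrogen N6.

The product is `N#CC[n:3]1[n:2][n:6][cH:9][c:7]1Br`. What is new in it is a five-membered ring, closed by N3-C7 and N6-C9, with three nitrogens in a row and two carbons. In that ring N3 bears the methylene carbon, C7 the bromine and C9 the hydrogen, while N2 and N6 bear no substituent. The bromine and the methylene carbon stand on neighbouring ring atoms, and the formal charges of the azide are gone.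

Barriers from the separated molecules, in electronic energy, in the gas phase, on geometries optimised at B3LYP-D3(BJ)/def2-SVP. This step's barrier is 13.1 kcal/mol at B3LYP-D3(BJ)/def2-SVP and 16.6 kcal/mol at B3LYP-D3(BJ)/def2-TZVP: it moves by +3.5 kcal/mol. Eight of ten of the 131 steps of its class computed alike show a move between +3.0 kcal/mol and +4.9 kcal/mol, with a median of +3.6 kcal/mol: this step lies inside that span. Add the class's median to a barrier at B3LYP-D3(BJ)/def2-SVP: in eight of ten or more of these steps the sum lay within 1.3 kcal/mol of the barrier at B3LYP-D3(BJ)/def2-TZVP; on a next step of the class allow for as much. For this step the sum is 16.7 kcal/mol and the barrier at B3LYP-D3(BJ)/def2-TZVP 16.6 kcal/mol: 0.1 kcal/mol apart, within the allowance; with nothing added the two barriers lie 3.5 kcal/mol apart; this step is itself among the 131 steps counted.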